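`C[C:3]1=[C:2](O)[CH2:1]1`

Take nothing here on trust except the drawing. The ring holds three carbons. C3 bears a methyl group, C2 bears a hydroxyl group, and the double bond stands between C2 and C3. C1 is the saturated ring carbon, with H1 and one further hydrogen on it, and it is bonded directly to C3. The reaction as drawn is `C[C:3]1=[C:2](O)[CH2:1]1>>C[CH:3]1[C:2](O)=[CH:1]1`. Which bonds must change? C3-H1 forms, C1-H1 breaks, C1-C2 rises to a double bond and C2-C3 drops to a single bond. The methyl group stays on C3 and the hydroxyl group stays on C2.

The forecaster pictured H1 passing over the edge of the ring and bridging C1 and C3. The forecaster reasoned that a hydrogen shift across so small a ring would be costly. The C1-H1 bond should be a strong one, and no lone pair or charge would be there to stabilise a bridging hydrogen. The forecaster judged the step to be close to thermoneutral, so the transition state should sit near the middle of the path. The forecaster reasoned that the departing bond would stretch first, so C1-H1 should change before C3-H1. The whole motion should be one concerted passage through a single saddle, with no intermediate.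

Now for the path, from the reactant end. The level is B3LYP-D3(BJ)/def2-SVP in the gas phase and the energies are given in electronic energy, unless something else is named; a barrier is counted from the minimum at the reactant end of the path. Bond orders are Wiberg bond orders in the IAO basis and charges are IAO charges.

How far from C3 does H1 stand, and how much of C1-H1 remains? At 7% of the stretch of the path in which the bonds change the electronic energy at B3LYP-D3(BJ)/def2-SVP in the gas phase is 59.2 kcal/mol above the minimum at the reactant end of the path, with C3-H1 at 1.90 Å (bond order 0.00), C1-H1 at 1.41 Å (0.78).

Where, then, does the transition state lie? The transition state lies at 51% of the stretch of the path in which the bonds change. The blind forecast that the transition state would be central holds: judged by how far the bond changes have come at the transition state, 51% on average (under 40% early, over 60% late), the transition state is central; the per cent of the stretch says where it lies on the way, which is another measure.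

How high is the saddle that H1 has to cross? The calculation finds a barrier of 94.5 kcal/mol in electronic energy above the minimum at the reactant end of the path at ωB97M-V/def2-TZVP//B3LYP-D3(BJ)/def2-SVP in the gas phase. Beside it stands a barrier of 90.7 kcal/mol in electronic energy above the minimum at the reactant end of the path at B3LYP-D3(BJ)/def2-SVP in the gas phase. The blind forecast of 52.0 kcal/mol for the barrier in electronic energy above the minimum at the reactant end of the path at B3LYP-D3(BJ)/def2-SVP in the gas phase came out 38.7 kcal/mol too low.

Do C1-H1 and C3-H1 change together, or one after the other? The blind forecast that C1-H1 would change before C3-H1 along the path holds: along the path C1-H1 changes before C3-H1. For the two bonds in turn, C1-H1 reaches half of its change at 31% of the stretch of the path in which the bonds change, and C3-H1 reaches half of its change at 69% of that stretch. At the transition state, C1-H1 is further along than C3-H1. The blind forecast that the path would run in one stage holds: along the path the bonds change in one stage.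

On the far side of the saddle, how much of C3-H1 exists, and what is left between C1 and H1? At 99% of the stretch of the path in which the bonds change the electronic energy at B3LYP-D3(BJ)/def2-SVP in the gas phase is 57.1 kcal/mol above the minimum at the reactant end of the path, with C3-H1 at 1.28 Å (bond order 0.81), C1-H1 at 1.89 Å (0.01). The point at 99% of that stretch is not the path's end: its energy stands 54.6 kcal/mol above the minimum at the product end of the path. The calculation gives a 2.5 kcal/mol reaction energy in electronic energy between the minima at the two ends of the path at B3LYP-D3(BJ)/def2-SVP in the gas phase.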